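`C=[CH:9][O:3][C:6](=C)[NH:5]C`

Three bonds carry this step: N5-C9 forms, C9-O3 breaks, and N5-C6 breaks. The starting material is `C=COC(=C)NC`, written with labels as `C=[CH:9][O:3][C:6](=C)[NH:5]C`. In it O3 links the vinyl carbon C9 to C6, and C6 also holds the methylamino nitrogen N5 and a terminal methylene group. The products are `C=CNC` and `C=[C:6]=[O:3]`. The vinyl group therefore ends up on nitrogen, and the remaining fragment leaves with carbon and oxygen doubly bonded: C6-O3 rises to a double bond.

Reading the atoms round, N5 is attached to C6, C6 to O3, and O3 to C9. For N5 to reach C9, these atoms must come into one loop, and at the saddle point the reacting atoms form a ring of four.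

As a bench chemist I want to know what such a vinyl hand-over costs. How high is the barrier? Is there any energy to be won by splitting the molecule into two fragments? And how does the answer depend on the level chosen for the energy? The structures of the saddle point and of the minima on both sides were optimised at B3LYP-D3(BJ)/def2-SVP in the gas phase, and the other levels are single points on those structures.

A word on conventions comes now: unless something else is named, an energy here is an electronic energy at B3LYP-D3(BJ)/def2-SVP in the gas phase, and a barrier is counted from the minimum at the reactant end of the path.

For the climb to the saddle point the calculation finds a 52.8 kcal/mol barrier in electronic energy above the minimum at the reactant end of the path at B3LYP-D3(BJ)/def2-SVP in the gas phase. The balance between the two ends comes out as a reaction energy of 3.5 kcal/mol in electronic energy between the minima at the two ends of the path at B3LYP-D3(BJ)/def2-SVP in the gas phase.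

Next comes B3LYP/def2-SVP. This level yields a 53.9 kcal/mol barrier in electronic energy above the minimum at the reactant end of the path at B3LYP/def2-SVP//B3LYP-D3(BJ)/def2-SVP in the gas phase. As for the shift, set against B3LYP-D3(BJ)/def2-SVP, B3LYP/def2-SVP//B3LYP-D3(BJ)/def2-SVP raises the barrier, counted from the minimum at the reactant end of the path, by 1.1 kcal/mol, both in electronic energy in the gas phase. The fragmentation here shows a reaction energy of 3.3 kcal/mol in electronic energy between the minima at the two ends of the path at B3LYP/def2-SVP//B3LYP-D3(BJ)/def2-SVP in the gas phase.

Then come the two remaining levels, which share a basis set. One of them returns a 53.6 kcal/mol barrier in electronic energy above the minimum at the reactant end of the path at M06-2X/def2-TZVP//B3LYP-D3(BJ)/def2-SVP in the gas phase, along with a reaction energy of 3.9 kcal/mol in electronic energy between the minima at the two ends of the path at M06-2X/def2-TZVP//B3LYP-D3(BJ)/def2-SVP in the gas phase. Set against B3LYP-D3(BJ)/def2-SVP, M06-2X/def2-TZVP//B3LYP-D3(BJ)/def2-SVP moves the barrier, counted from the minimum at the reactant end of the path, by 0.8 kcal/mol, which counts as about the same, both in electronic energy in the gas phase.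

What remains is ωB97M-V/def2-TZVP. It has a 51.4 kcal/mol barrier in electronic energy above the minimum at the reactant end of the path at ωB97M-V/def2-TZVP//B3LYP-D3(BJ)/def2-SVP in the gas phase, and beside it stands a reaction energy of 2.8 kcal/mol in electronic energy between the minima at the two ends of the path at ωB97M-V/def2-TZVP//B3LYP-D3(BJ)/def2-SVP in the gas phase. Set against B3LYP-D3(BJ)/def2-SVP, ωB97M-V/def2-TZVP//B3LYP-D3(BJ)/def2-SVP lowers the barrier, counted from the minimum at the reactant end of the path, by 1.5 kcal/mol, both in electronic energy in the gas phase.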